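How far does the barrier of this step differ from one level of theory to the next? Let us begin with the drawing: `C[CH-:8]/[NH+:9]=[N:4]/O.[CH4:3]>>C[CH:8]([NH:9][NH:4]O)[CH3:3]`. C8 carries the formal negative charge and a methyl group, and it stands next to N9, which carries the formal positive charge and a hydrogen. N9 is doubly bonded to N4, and N4 bears a hydroxyl group. The other reactant, `[CH4:3]`, brings the carbon C3 and, on it, the hydrogen H3.

Now look across the arrow. In the product, `C[CH:8]([CH3:3])[NH:9][NH:4]O`, C8 holds two methyl groups, and N4 holds both its hydroxyl group and the former H3. C8-C3 is a new bond and N4-H3 is a new bond, while C3-H3 breaks, all in the same step.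

That leaves two open questions. How high is the saddle point of this step at each level? And which way does each shift go, and by how much? To answer them, you need to know how the structures were obtained. The saddle point and the minima on both sides were optimised at B3LYP-D3(BJ)/def2-SVP, and every other level is a single point on those geometries.

What follows is electronic energy at B3LYP-D3(BJ)/def2-SVP in the gas phase wherever nothing else is named, with each barrier counted from the separated molecules. First comes a barrier in electronic energy above the separated molecules at B3LYP-D3(BJ)/def2-SVP in the gas phase that comes to 41.5 kcal/mol.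

What does B3LYP/def2-SVP give on those geometries? On them the calculation yields a barrier in electronic energy above the separated molecules at B3LYP/def2-SVP//B3LYP-D3(BJ)/def2-SVP in the gas phase that comes to 45.9 kcal/mol. Going from B3LYP-D3(BJ)/def2-SVP to B3LYP/def2-SVP//B3LYP-D3(BJ)/def2-SVP, in electronic energy in the gas phase, raises the barrier, counted from the separated molecules, by 4.4 kcal/mol.

Next, what of M06-2X/def2-TZVP? Here the calculation arrives at a barrier in electronic energy above the separated molecules at M06-2X/def2-TZVP//B3LYP-D3(BJ)/def2-SVP in the gas phase that comes to 43.4 kcal/mol. Going from B3LYP-D3(BJ)/def2-SVP to M06-2X/def2-TZVP//B3LYP-D3(BJ)/def2-SVP, in electronic energy in the gas phase, raises the barrier, counted from the separated molecules, by 1.9 kcal/mol.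

And what of ωB97M-V/def2-TZVP? Its single point on the same geometries comes out as a barrier in electronic energy above the separated molecules at ωB97M-V/def2-TZVP//B3LYP-D3(BJ)/def2-SVP in the gas phase that comes to 42.9 kcal/mol. Going from B3LYP-D3(BJ)/def2-SVP to ωB97M-V/def2-TZVP//B3LYP-D3(BJ)/def2-SVP, in electronic energy in the gas phase, raises the barrier, counted from the separated molecules, by 1.4 kcal/mol.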